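Methyl groups stand on both ends of the carbon-nitrogen double bond of the imine `C/[N:4]=[CH:2]/C`: one on N4, one on C2, which also carries a hydrogen. Its partner `N/[CH:6]=[CH:7]\N` is an alkene with an amino group and a hydrogen on each of C6 and C7, the two amino groups cis across the double bond. The reaction as drawn is `C/[N:4]=[CH:2]/C.N/[CH:6]=[CH:7]\N>>C[N:4]1[C@H:7](N)[C@H:6](N)[C@@H:2]1C`. The bonds that change in this step: a carbon-carbon bond forms, a carbon-nitrogen bond forms, a carbon-carbon double bond becomes a single bond and a carbon-nitrogen double bond becomes a single bond; the members of its class, steps that start from two molecules, drawn from a public data set and recomputed here, share this pattern. The sorting looks at the changing bonds and at which of them share an atom, at nothing beyond in the molecules; the members hold up to 10 non-hydrogen atoms. Both molecules are neutral as drawn, and neither contains a ring. The new bond C2-C6 forms between the imine carbon and the alkene carbon C6, and the new bond N4-C7 forms between the imine nitrogen and the alkene carbon C7. C7-C6 drops to a single bond, and C2-N4 drops to a single bond. The product `C[N:4]1[C@H:7](N)[C@H:6](N)[C@@H:2]1C` is a saturated ring closed from N4, C2, C6 and C7. In it N4 bears a methyl group and two ring carbons, and C7 now holds two nitrogens, N4 and its amino group. C2 now carries a methyl group, a hydrogen, N4 and C6; C6 carries an amino group, a hydrogen, C2 and C7. Barriers from the separated molecules, in electronic energy, in the gas phase, on geometries optimised at B3LYP-D3(BJ)/def2-SVP. At M06-2X/def2-TZVP this step's barrier is 50.8 kcal/mol, at ωB97M-V/def2-TZVP 49.9 kcal/mol: a move by -0.9 kcal/mol. The class's own record, 85 steps computed alike: a median move of -1.0 kcal/mol, eight of ten from -2.0 kcal/mol to -0.4 kcal/mol: this step lies inside that span. With the median of the class added, the barrier at M06-2X/def2-TZVP met the one at ωB97M-V/def2-TZVP within 1.0 kcal/mol in eight of ten or more of the counted steps; the same sum and allowance serve for a next step computed alike. With nothing added this step's barriers at M06-2X/def2-TZVP and at ωB97M-V/def2-TZVP lie 0.9 kcal/mol apart; the sum with the median, 49.8 kcal/mol, is 0.1 kcal/mol off, within the allowance. This step is itself among the 85 steps counted.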